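`O=[N+]([O-])c1ccc([C:6]#[N+:9][CH2-:7])cc1.[CH:2]#[CH:1]>>O=[N+]([O-])c1ccc([C:6]2=[N:9][CH2:7][CH:1]=[CH:2]2)cc1`

`c1ccc([C:6]#[N+:9][CH2-:7])cc1.[CH:2]#[CH:1]>>c1ccc([C:6]2=[N:9][CH2:7][CH:1]=[CH:2]2)cc1`

The pair shown is made of two reactions of a single class: each time, from left to right as drawn, a 1,3-dipolar cycloaddition of a nitrile ylide to an alkyne.

Both reactions share their reacting atoms. On the left-hand side stand two molecules: a chain in which C6 is triply bonded to N9 and N9 is bonded to the methylene carbon C7, and ethyne, whose C1 and C2 are joined by a triple bond. N9 carries a positive formal charge and C7 a negative one. On the right-hand side stands one molecule, with a five-membered ring of C6, N9, C7, C1 and C2. The right-hand side has two bonds that the left-hand side has not: C6-C2 and C7-C1. No pair of atoms bonded on the left-hand side is separated on the right-hand side. C2-C1 drops to a double bond, the carbon-nitrogen triple bond between C6 and N9 is a double bond on the right-hand side, and the formal charges on N9 and C7 are gone. The one group that is changed stands on C6, an atom whose bonds change, on each side of both reactions: a 4-nitrophenyl group in the 4-nitrophenyl member, a phenyl group in the phenyl member. In the 4-nitrophenyl member a nitro group stands on the ring carbon opposite the one bonded to C6; in the phenyl member that ring carbon carries hydrogen.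

Reactants and products keep the structures optimised at B3LYP-D3(BJ)/def2-SVP, at whichever level their energy is computed; a difference of 1.0 kcal/mol or less is too close to call; above that, the lower reaction energy is the more negative or less positive one; one definition serves both members: right-hand side less left-hand side, taken between the separate, relaxed molecules of the two sides; neither the kind of energy nor the medium changes: each number is an electronic reaction energy in the gas phase.

The 4-nitrophenyl member has a reaction energy of -94.4 kcal/mol at M06-2X/def2-TZVP, the phenyl member one of -93.7 kcal/mol; neither is named as the lower, since 0.7 kcal/mol is too close to call.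

For the reaction energy at ωB97M-V/def2-TZVP the calculation returns -99.1 kcal/mol for the 4-nitrophenyl member and -97.7 kcal/mol for the phenyl member; the two differ by 1.4 kcal/mol, with the 4-nitrophenyl member the lower.

Subtracting the 4-nitrophenyl member's reaction energy from the phenyl member's gives the energy of a formal exchange: the phenyl member's reaction forwards, the 4-nitrophenyl member's backwards.

As the level changes, the 4-nitrophenyl member's reaction energy shifts by -4.7 kcal/mol, the phenyl member's by -4.0 kcal/mol; that takes the difference from +0.7 kcal/mol to +1.4 kcal/mol: a change of 0.7 kcal/mol.

For 330 counted pairs from 305 reactions of the class, one reaction energy shifts by 4.7 kcal/mol and a pair's difference by 0.2 kcal/mol (median sizes); in eight pairs out of ten the difference changes by 0.5 kcal/mol at most; for the 187 pairs that can be ranked at M06-2X/def2-TZVP, the ranking at ωB97M-V/def2-TZVP is the same in 174, reversed in none and too close to call in 13; this pair is one of the pairs counted for the class.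

In the case of one more pair from this class, the difference at M06-2X/def2-TZVP is kept as the estimate at ωB97M-V/def2-TZVP, with 0.5 kcal/mol either way covering eight cases out of ten; the ranking is kept in 174 of 187 ranked pairs; one reaction energy alone shifts by 4.7 kcal/mol in the median, at least double the 0.2 kcal/mol of a difference; the accuracy of either level is not what these counts test.

The rule, applied to this pair, misses by 0.7 kcal/mol, outside the 0.5 kcal/mol allowed; no ranking can be given at M06-2X/def2-TZVP; at ωB97M-V/def2-TZVP the 4-nitrophenyl member is the lower.

How often such an estimate holds was counted on some computed cases of the class; for further cases it may hold less often.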